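What do the two paths from this diene and this aldehyde have in common, and where do they part?

Let us begin with what they share. Both paths start from the same pair of molecules, the diene `C1CC12[CH:7]=[CH:3][CH:4]=[CH:2]2` and the aldehyde `C1CC([CH:6]=[O:8])C1`. The diene is a ring of five carbons, and a cyclopropane is joined to it at its one saturated carbon. That saturated carbon stands between C7 and C2, the two ends of the diene, while C3 and C4 are its two inner carbons. The aldehyde carries a cyclobutyl group on C6, and C6 is double-bonded to O8.

Now write out both reactions with their labels: the exo path is `C1CC12[CH:7]=[CH:3][CH:4]=[CH:2]2.C1CC([CH:6]=[O:8])C1>>C1CC([C@H:6]2[C@H:7]3C4(CC4)[C@H:2]([CH:4]=[CH:3]3)[O:8]2)C1` and the endo path is `C1CC12[CH:7]=[CH:3][CH:4]=[CH:2]2.C1CC([CH:6]=[O:8])C1>>C1CC([C@H:6]2[C@@H:7]3C4(CC4)[C@@H:2]([CH:4]=[CH:3]3)[O:8]2)C1`. Read them atom by atom. On either path two bonds form, C7-C6 and C2-O8. C7-C3 drops to a single bond, C4-C2 drops to a single bond, C3-C4 rises to a double bond and C6-O8 drops to a single bond. The cyclopropane and the cyclobutyl group are carried through untouched. In each product, C7 and C2 are the bridgeheads of a bicycle, joined by three bridges: the spiro carbon, the pair C3 and C4, and the pair C6 and O8. At both transition states the reacting atoms form a ring of six atoms: C7, C3, C4, C2, O8 and C6.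

Both paths make the same bonds, so the bonds cannot tell them apart. What parts them is a name: with cyclobutyl as the reference group, one transition state is endo and the other exo. The atoms are joined alike in the two products, and the labelled drawings differ in their stereo marks at C7 and C2.

That leaves some questions open. Where on its path does each transition state stand? How high is each barrier? And what separates the two saddle points?

Start with the position. The transition state is central in both paths.

Next comes the height, and here you need the terms of the comparison: what follows is electronic energy at ωB97M-V/def2-TZVP on geometries from B3LYP-D3(BJ)/def2-SVP in the gas phase, with each barrier counted from the separated molecules, wherever nothing else is named. On these terms, going from the endo path to the exo path raises the barrier in electronic energy above the separated molecules at ωB97M-V/def2-TZVP//B3LYP-D3(BJ)/def2-SVP in the gas phase by 2.0 kcal/mol, from 21.9 kcal/mol to 23.9 kcal/mol. In the calculation, the endo path is favoured over the exo path, of the paths computed.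

Now look inside the two saddle points, at their bonds and atoms. For this part, the bond orders are of Wiberg's kind, in the IAO basis and the charges are IAO charges, at B3LYP-D3(BJ)/def2-SVP. Take the exo path: which of its two new bonds has come further? At the exo transition state, C2-O8 is less advanced than C7-C6.

Then lay the endo saddle point beside the exo one, bond by bond and atom by atom. The two paths are about the same in the share of its change in bond order that C7-C6 has made, the share of its change in bond order that C2-O8 has made, the charge on C7, the charge on C2, the charge on C6 and the charge on O8, all at the transition state.

What about the two products, with their different stereo marks? The reaction energy in electronic energy between the separate, relaxed molecules of the two sides at ωB97M-V/def2-TZVP//B3LYP-D3(BJ)/def2-SVP in the gas phase on the endo path, -7.9 kcal/mol, and that on the exo path, -7.6 kcal/mol, are about the same.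

Finally, you can set a second pair of barriers beside the first pair. The barrier in electronic energy above the separated molecules at B3LYP-D3(BJ)/def2-SVP in the gas phase on the endo path, 19.0 kcal/mol, is lower than that on the exo path, 20.9 kcal/mol.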